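`C=CC[N+:2](=[CH2:6])[O-:4].C/[CH:3]=[CH:9]/[N+](=O)[O-]`

Five atoms carry the whole change: C6, N2 and O4 of `C=CC[N+:2](=[CH2:6])[O-:4]`, and C3 and C9 of `C/[CH:3]=[CH:9]/[N+](=O)[O-]`. At the saddle point these reacting atoms form a ring of five, in the exo arrangement. In the first molecule N2 bears a positive formal charge, is drawn with a double bond to the methylene carbon C6 and carries the negatively charged O4; an allyl group is its remaining substituent. In the second molecule C3 holds a methyl group and C9 the nitro group, on opposite sides of the double bond. Two bonds form: C6-C3 is a new bond between carbons, and O4-C9 closes the cycle. C6-N2 drops to a single bond, and C3-C9 drops to a single bond as well. The product `C=CC[N:2]1[CH2:6][C@H:3](C)[C@@H:9]([N+](=O)[O-])[O:4]1` is a saturated heterocycle in which the formal charges on N2 and O4 are gone, while the allyl group, the methyl group and the nitro group remain as they were.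

How high is the saddle point above the two molecules, and how does that height depend on the level chosen to evaluate it? A convention is needed before any energy is quoted: the level is B3LYP-D3(BJ)/def2-SVP in the gas phase and the energies are given in electronic energy, unless something else is named; a barrier is counted from the separated molecules. The saddle point and the minima on both sides were optimised at this level, and every other level is a single point on those structures. For the geometry's own level the calculation finds a barrier of 2.8 kcal/mol in electronic energy above the separated molecules at B3LYP-D3(BJ)/def2-SVP in the gas phase, alongside a -33.5 kcal/mol reaction energy in electronic energy between the separate, relaxed molecules of the two sides at B3LYP-D3(BJ)/def2-SVP in the gas phase.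

Two further levels come next. One of them yields a barrier of 11.3 kcal/mol in electronic energy above the separated molecules at B3LYP/def2-SVP//B3LYP-D3(BJ)/def2-SVP in the gas phase; in electronic energy in the gas phase, the change from B3LYP-D3(BJ)/def2-SVP to B3LYP/def2-SVP//B3LYP-D3(BJ)/def2-SVP raises the barrier, counted from the separated molecules, by 8.5 kcal/mol. For the other the computed value is a barrier of 8.7 kcal/mol in electronic energy above the separated molecules at B3LYP-D3(BJ)/def2-TZVP//B3LYP-D3(BJ)/def2-SVP in the gas phase; in electronic energy in the gas phase, the change from B3LYP-D3(BJ)/def2-SVP to B3LYP-D3(BJ)/def2-TZVP//B3LYP-D3(BJ)/def2-SVP raises the barrier, counted from the separated molecules, by 5.9 kcal/mol.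

Three levels remain. One single point leads to a barrier of 7.8 kcal/mol in electronic energy above the separated molecules at ωB97X-D/6-311+G(d,p)//B3LYP-D3(BJ)/def2-SVP in the gas phase. Another brings a barrier of 10.2 kcal/mol in electronic energy above the separated molecules at ωB97X-D/def2-TZVP//B3LYP-D3(BJ)/def2-SVP in the gas phase. The remaining single point returns a barrier of 9.2 kcal/mol in electronic energy above the separated molecules at ωB97M-V/def2-TZVP//B3LYP-D3(BJ)/def2-SVP in the gas phase; in electronic energy in the gas phase, the change from B3LYP-D3(BJ)/def2-SVP to ωB97M-V/def2-TZVP//B3LYP-D3(BJ)/def2-SVP raises the barrier, counted from the separated molecules, by 6.4 kcal/mol.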